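`CCO[C:1]#[CH:8].C[S:4][OH:5]`

An ethoxy group sits on C1 of the alkyne `CCO[C:1]#[CH:8]`, and C8, the other alkyne carbon, carries one hydrogen. The partner `C[S:4][OH:5]` has a methyl group on S4, and S4 is bonded to O5, which carries H5. The product as drawn is `CCO/[CH:1]=[CH:8]/[S@:4](C)=[O:5]`. The step drawn here, read from left to right, is a syn addition of a sulfenic acid to an alkyne over five centres, giving the vinyl sulfoxide. On the acid side, the O5-H5 bond breaks. H5 ends up on C1, where the C1-H5 bond forms. At the other alkyne carbon, the C8-S4 bond forms. C1-C8, a triple bond in the alkyne, is a double bond in the product. C1 now bears the ethoxy group and the former H5, C8 bears its own hydrogen and S4, and S4 bears the methyl group and a double bond to O5. Barriers from the separated molecules, in electronic energy, in the gas phase, on geometries optimised at B3LYP-D3(BJ)/def2-SVP. Between B3LYP-D3(BJ)/def2-SVP and ωB97M-V/def2-TZVP this step's barrier moves by +6.0 kcal/mol: from 9.6 kcal/mol to 15.6 kcal/mol. Among the 338 steps of its class computed alike the median move is +6.1 kcal/mol; between +5.4 kcal/mol and +6.8 kcal/mol lie eight of ten: this step lies inside that span. Take what B3LYP-D3(BJ)/def2-SVP gives for the barrier of a next step computed alike, add the class's median, and the result estimates the ωB97M-V/def2-TZVP barrier within an allowance of 0.7 kcal/mol: it held in eight of ten or more of these steps. The bare distance between this step's two barriers is 6.0 kcal/mol; with the median added the sum reads 15.7 kcal/mol and misses by 0.1 kcal/mol: within the allowance. The 338 steps counted include this step.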